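Look at what is on the board, and start with the groups. `c1ccc([C:5]#[N+:6][CH2-:8])cc1` carries a phenyl ring on C5, and C5 is triple-bonded to N6, which bears the positive charge. N6 in turn holds C8, a methylene end drawn with the negative charge. `Fc1ccc([C:1]#[CH:7])cc1` has a para-fluorophenyl ring on C1, and C7 at the other end of the triple bond bears one hydrogen. So you have aryl groups on C5 and C1, and none on C8 and C7.

What has to happen? Two new carbon-carbon bonds must form, and the molecules can meet in two ways. The substituted carbon at substituted carbon path is drawn as `c1ccc([C:5]#[N+:6][CH2-:8])cc1.Fc1ccc([C:1]#[CH:7])cc1>>Fc1ccc([C:1]2=[CH:7][CH2:8][N:6]=[C:5]2c2ccccc2)cc1`. Here C5-C1 and C8-C7 form. Its product is `Fc1ccc(C2=CCN=C2c2ccccc2)cc1`. The substituted carbon at unsubstituted carbon path is drawn as `c1ccc([C:5]#[N+:6][CH2-:8])cc1.Fc1ccc([C:1]#[CH:7])cc1>>Fc1ccc([C:1]2=[CH:7][C:5](c3ccccc3)=[N:6][CH2:8]2)cc1`. Here C5-C7 and C8-C1 form. Its product is `Fc1ccc(C2=CC(c3ccccc3)=NC2)cc1`. Both products are drawn with a five-membered ring.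

Which pairing should have the lower barrier? Here is how a forecaster reasoned from the structures alone. The forecaster reasoned that C8 would be the nucleophilic end and C5 the electrophilic one, which is probably mistaken, since in a nitrile ylide of this kind the nucleophilic end is usually the nitrile carbon, C5. The forecaster expected the empty orbital of the alkyne to have its larger lobe on C7, because the aryl group on C1 would push the coefficient toward the free end. On those premises, the forecaster thought that joining C8 to C7 and C5 to C1 would match these coefficients, and that the other pairing would fight the match at both ends. The forecaster judged that the meeting of the two substituted carbons would cost less than that mismatch. The forecaster expected that the substituted carbon at substituted carbon path would have the lower barrier, and it guessed a margin for the gap as well.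

Now to the calculation: what follows is electronic energy at ωB97M-V/def2-TZVP on geometries from B3LYP-D3(BJ)/def2-SVP in the gas phase wherever nothing else is named, with each barrier counted from the separated molecules. The blind forecast that the substituted carbon at substituted carbon path would have the lower barrier holds: the barrier in electronic energy above the separated molecules at ωB97M-V/def2-TZVP//B3LYP-D3(BJ)/def2-SVP in the gas phase on the substituted carbon at unsubstituted carbon path, 8.6 kcal/mol, is higher than that on the substituted carbon at substituted carbon path, 6.5 kcal/mol. As for the size of the gap, the blind forecast of 2.5 kcal/mol for the gap by which the substituted carbon at substituted carbon path would lie below the other, both barriers taken in electronic energy above the separated molecules at ωB97M-V/def2-TZVP//B3LYP-D3(BJ)/def2-SVP in the gas phase, came out 0.4 kcal/mol too large, which counts as a hit.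

What do the two saddle points look like? In the optimised structures, C8-C7 at the transition state of the substituted carbon at substituted carbon path, 2.41 Å, is shorter than C5-C1, 2.53 Å. Turn now to the other pairing, where C5-C7 at the transition state of the substituted carbon at unsubstituted carbon path, 2.34 Å, is shorter than C8-C1, 2.64 Å. And where on the path do these saddle points stand? The transition state is early in both paths.

Next, compare the bonds by their progress. Bond orders are Wiberg bond orders in the IAO basis, at B3LYP-D3(BJ)/def2-SVP. On that scale, the two paths are about the same in the mean share of their change in bond order that the two forming bonds have made and the synchronicity, all at the transition state.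

Where does that leave the two paths? The substituted carbon at substituted carbon path is favoured over the substituted carbon at unsubstituted carbon path, of the paths computed. Put as a single figure, the barrier in electronic energy above the separated molecules at ωB97M-V/def2-TZVP//B3LYP-D3(BJ)/def2-SVP in the gas phase of the substituted carbon at unsubstituted carbon path lies 2.1 kcal/mol above that of the substituted carbon at substituted carbon path.

And what about the products at the end of each path? The reaction energy in electronic energy between the separate, relaxed molecules of the two sides at ωB97M-V/def2-TZVP//B3LYP-D3(BJ)/def2-SVP in the gas phase on the substituted carbon at substituted carbon path, -95.0 kcal/mol, is higher than that on the substituted carbon at unsubstituted carbon path, -96.8 kcal/mol.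

Finally, how far does the gap hang on the functional? The barrier in electronic energy above the separated molecules at B3LYP-D3(BJ)/def2-SVP in the gas phase on the substituted carbon at unsubstituted carbon path, 4.9 kcal/mol, is higher than that on the substituted carbon at substituted carbon path, 3.2 kcal/mol.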